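The step is drawn as `CCC[CH2:7][OH:4].C1CC1[N:3]=[CH2:1]>>CCC[CH:7]=[O:4].C1CC1[NH:3][CH3:1]`. On the left, C7 carries a propyl chain, the hydrogen H7 and the oxygen O4, and O4 carries H4. In the partner, N3 carries a cyclopropyl group and is doubly bonded to the methylene end C1.

The step drawn here, read from left to right, is an uncatalysed transfer of two hydrogens from an alcohol to an imine.

Which bonds have to change? H7 moves from C7 to C1, and H4 moves from O4 to N3. So H7-C1 and H4-N3 form, while H7-C7 and O4-H4 break. In the drawing, C7-O4 rises to a double bond and C1-N3 drops to a single bond.

How high is the saddle point between these two sides, and is that height one single number? Which kind of energy is meant, and which level of theory? A starting convention comes first. Energies are given in electronic energy at ωB97M-V/def2-TZVP//B3LYP-D3(BJ)/def2-SVP in the gas phase and a barrier is counted from the separated molecules, unless something else is named. On that footing, the calculation finds a barrier that comes to 29.6 kcal/mol above the separated molecules, in electronic energy at ωB97M-V/def2-TZVP//B3LYP-D3(BJ)/def2-SVP in the gas phase.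

What happens when the bare electronic energy gives way to other kinds of energy? Zero-point energy is the vibrational energy that a molecule retains in its lowest vibrational state. Once this term is counted, the same saddle point has a barrier that comes to 27.3 kcal/mol above the separated molecules, in electronic energy with zero-point energy at ωB97M-V/def2-TZVP//B3LYP-D3(BJ)/def2-SVP in the gas phase.

Enthalpy is the next kind, and for it the step has a barrier that comes to 26.7 kcal/mol above the separated molecules, in enthalpy at ωB97M-V/def2-TZVP//B3LYP-D3(BJ)/def2-SVP in the gas phase.

Where does free energy place the saddle point? The harmonic treatment gives a barrier that comes to 39.3 kcal/mol above the separated molecules, in free energy (harmonic, 1 atm) at ωB97M-V/def2-TZVP//B3LYP-D3(BJ)/def2-SVP in the gas phase.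

And what of the low modes? Their treatment after Grimme brings a barrier that comes to 40.4 kcal/mol above the separated molecules, in free energy (low modes after Grimme, 1 atm) at ωB97M-V/def2-TZVP//B3LYP-D3(BJ)/def2-SVP in the gas phase.

The standard state is one more choice. With the change of standard state, the harmonic treatment gives a barrier that comes to 37.4 kcal/mol above the separated molecules, in free energy (harmonic, 1 M) at ωB97M-V/def2-TZVP//B3LYP-D3(BJ)/def2-SVP in the gas phase. The low-mode treatment at that same standard state gives a barrier that comes to 38.5 kcal/mol above the separated molecules, in free energy (low modes after Grimme, 1 M) at ωB97M-V/def2-TZVP//B3LYP-D3(BJ)/def2-SVP in the gas phase.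

What do other levels of theory give on unchanged geometries? Keeping the structures of the saddle point and of the minima on both sides as B3LYP-D3(BJ)/def2-SVP gave them, the barrier in electronic energy above the separated molecules in the gas phase is 19.2 kcal/mol at B3LYP-D3(BJ)/def2-SVP, 21.4 kcal/mol at B3LYP-D3(BJ)/6-31G(d), 27.1 kcal/mol at M06-2X/6-31G(d), 22.8 kcal/mol at ωB97X-D/def2-SVP and 29.6 kcal/mol at ωB97M-V/def2-TZVP.

How does each level stand against the level of the geometries? Taken singly, in electronic energy in the gas phase, the change from B3LYP-D3(BJ)/def2-SVP to B3LYP-D3(BJ)/6-31G(d)//B3LYP-D3(BJ)/def2-SVP raises the barrier, counted from the separated molecules, by 2.2 kcal/mol. Next, in electronic energy in the gas phase, the change from B3LYP-D3(BJ)/def2-SVP to M06-2X/6-31G(d)//B3LYP-D3(BJ)/def2-SVP raises the barrier, counted from the separated molecules, by 7.9 kcal/mol. For the remaining level, in electronic energy in the gas phase, the change from B3LYP-D3(BJ)/def2-SVP to ωB97X-D/def2-SVP//B3LYP-D3(BJ)/def2-SVP raises the barrier, counted from the separated molecules, by 3.6 kcal/mol.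

Where does the step lead, once the hydrogens have arrived on C1 and N3?

The path has a reaction energy that comes to -2.8 kcal/mol between the minima at the two ends of the path, in electronic energy at B3LYP-D3(BJ)/def2-SVP in the gas phase.

The step ends with a reaction energy that comes to -4.1 kcal/mol between the minima at the two ends of the path, in electronic energy at ωB97M-V/def2-TZVP//B3LYP-D3(BJ)/def2-SVP in the gas phase.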